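How high is the barrier for `C=[C:3]([CH:4]=O)[CH3:8]>>C=[C:3]=[CH2:8].O=[CH2:4]`, and what does its transition state look like?

Let us take this slowly and begin where a blind forecaster begins. It could see the drawn structures and the list of bonds that change, and it could see no number from any calculation.

So read the left side first, as it did. C3 is an alkene carbon, and it carries the methylene end, the methyl carbon C8 and the aldehyde carbon C4. H8 is one of the hydrogens on C8. On the right stand the allene `C=[C:3]=[CH2:8]` and formaldehyde `[CH2:4]=O`. To get there, C4-H8 forms, C8-H8 breaks and C3-C4 breaks, and C8-C3 rises to a double bond, all in the same step. H8 therefore ends up on C4, the carbon that departs as part of formaldehyde. The reacting atoms H8, C8, C3 and C4 form a ring of four atoms at the transition state.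

The forecaster reasoned that a four-centre shift of this kind would be geometrically forced. It expected a very acute angle at C3 and poor overlap for the new C4-H8 bond. It thought the neighbouring groups would help only modestly. The forecaster judged that the reaction would be strongly uphill, so it expected a transition state resembling the products. That should mean C3-C4 stretched well past its normal length and C8-H8 considerably elongated, with H8 already close to C4. The forecaster guessed a figure for the barrier from the four-centre ring and the uphill balance, and it guessed a figure for each of those two lengths.

Now we can turn to the calculation. Keep one convention in mind: what follows is electronic energy at M06-2X/def2-TZVP on geometries from B3LYP-D3(BJ)/def2-SVP in the gas phase wherever nothing else is named, with each barrier counted from the minimum at the reactant end of the path. For the step as a whole, the calculation gives a reaction energy of 41.0 kcal/mol in electronic energy between the minima at the two ends of the path at M06-2X/def2-TZVP//B3LYP-D3(BJ)/def2-SVP in the gas phase.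

Next comes the climb itself, with a barrier in electronic energy above the minimum at the reactant end of the path at M06-2X/def2-TZVP//B3LYP-D3(BJ)/def2-SVP in the gas phase that comes to 96.0 kcal/mol. The blind forecast of 88.0 kcal/mol for the barrier in electronic energy above the minimum at the reactant end of the path at M06-2X/def2-TZVP//B3LYP-D3(BJ)/def2-SVP in the gas phase was 8.0 kcal/mol too low.

What motion carries the molecule over the top? The transition state has a single imaginary frequency of 1148i cm-1. In that mode, C8-H8 makes up 66% of the stretching of the three forming and breaking bonds in the imaginary mode, and C4-H8 makes up 24% of the stretching of the three forming and breaking bonds in the imaginary mode. The remaining share belongs to the carbon frame: C3-C4 makes up 10% of the stretching of the three forming and breaking bonds in the imaginary mode.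

Let us follow the distances now. The bond that H8 leaves shows C8-H8 measuring 1.10 Å at the reactant end of the path and then C8-H8 measuring 1.80 Å at the transition state. The forecast of 1.40 Å for C8-H8 was 0.40 Å too short.

On the carbon frame, the path shows C3-C4 measuring 1.50 Å at the reactant end of the path and then C3-C4 measuring 1.67 Å at the transition state. The forecast of 2.05 Å for C3-C4 was 0.38 Å too long.

The bond that H8 joins appears with C4-H8 measuring 1.23 Å and then C4-H8 measuring 1.12 Å at the product end of the path.

Distances are one view of the step, and the electrons give another. By bond order is meant the Wiberg bond order in the IAO basis, by charge the IAO charge, at B3LYP-D3(BJ)/def2-SVP. The two bonds to H8 show a bond order of 0.68 for C4-H8 at the transition state and a bond order of 0.18 for C8-H8. The two bonds on the carbon frame show a bond order of 0.68 for C3-C4 and a bond order of 1.24 for C8-C3.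

Charges can be read atom by atom, each beside its starting value. The methyl carbon has -0.39 e on C8 at the reactant end of the path and then -0.19 e on C8 at the transition state. The aldehyde carbon has 0.25 e on C4 at the reactant end of the path and then 0.11 e on C4 at the transition state. The travelling atom has 0.14 e on H8 at the reactant end of the path and then 0.07 e on H8 at the transition state.

How do the bond changes line up along the way? Along the path C8-H8 and C4-H8 change together, and along the path C3-C4 lags behind C8-H8. The path runs in one stage.

How far has each bond come by the saddle point? C4-H8 stands at 74% of its change in bond order at the transition state, and C8-H8 stands at 81% of its change in bond order. For the carbon frame, C3-C4 stands at 34% of its change in bond order. C8-H8 is further along than C3-C4 at the transition state, and C4-H8 is further along than C3-C4 at the transition state. For the step as a whole, the three forming and breaking bonds have made 63% of their change in bond order on average at the transition state.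

That brings us to the look of the transition state: the blind forecast that the transition state would be late holds: the transition state is late.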